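`CC[C:1]#[N+:3][N-:4]C.O=[N+]([O-])c1ccc([C:9]#[CH:7])cc1>>CC[c:1]1[n:3][n:4](C)[cH:7][c:9]1-c1ccc([N+](=O)[O-])cc1`

`CC[C:1]#[N+:3][N-:4]C.C[Si](C)(C)[C:9]#[CH:7]>>CC[c:1]1[n:3][n:4](C)[cH:7][c:9]1[Si](C)(C)C`

Read from left to right, both reactions drawn here are of one class: each is a 1,3-dipolar cycloaddition of a nitrile imine to an alkyne.

The single change between the two structures is the group on C9 of the alkyne: the 4-nitrophenyl member has a 4-nitrophenyl group there, and the trimethylsilyl member has a trimethylsilyl group. In the 4-nitrophenyl member, C9 is bonded to a carbon of a benzene ring, and a nitro group stands at the ring position opposite that carbon. In the trimethylsilyl member, C9 is bonded to a silicon atom that carries three methyl groups. The second reactant is a terminal alkyne in both members, with a hydrogen on C7 and a triple bond between C7 and C9. The first reactant is the same nitrile imine in both, a chain of C1, N3 and N4. An ethyl group stands on C1 and a methyl group on N4; N3 carries the positive formal charge and N4 the negative one. In both members two bonds form, C1-C9 and N4-C7, and no bond is drawn as breaking. C1-N3, drawn triple in the nitrile imine, and C9-C7, drawn triple in the alkyne, both become ring bonds. The varied group therefore sits directly on an atom that gains a new bond. Each product is a pyrazole, a five-membered ring of C1, N3, N4, C7 and C9. It keeps the ethyl group on C1, the methyl group on N4 and the hydrogen on C7, and the varied group stands on C9, between C1 and C7.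

Which barrier is the lower is said only for gaps over 1.0 kcal/mol; the geometries come from B3LYP-D3(BJ)/def2-SVP for both levels; the kind of energy and the medium stay the same throughout: electronic energy, in the gas phase; for either member a barrier is the height above the separated molecules.

The 4-nitrophenyl member's barrier stands at 5.7 kcal/mol and the trimethylsilyl member's at 7.4 kcal/mol at M06-2X/def2-TZVP: the two lie 1.7 kcal/mol apart, and the 4-nitrophenyl member has the lower barrier.

The 4-nitrophenyl member comes to a barrier of 4.4 kcal/mol at ωB97M-V/def2-TZVP, the trimethylsilyl member to one of 5.9 kcal/mol, a gap of 1.5 kcal/mol with the 4-nitrophenyl member as the lower.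

Between M06-2X/def2-TZVP and ωB97M-V/def2-TZVP the two barriers move by -1.3 kcal/mol (the 4-nitrophenyl member) and -1.5 kcal/mol (the trimethylsilyl member); taken as the trimethylsilyl member's barrier less the 4-nitrophenyl member's, the gap is +1.7 kcal/mol at M06-2X/def2-TZVP and +1.5 kcal/mol at ωB97M-V/def2-TZVP, a move of 0.2 kcal/mol.

Across 97 counted pairs of 120 reactions in this class, by size, the median move is 1.6 kcal/mol for a barrier and 0.2 kcal/mol for a gap, and eight gaps of ten move by 0.6 kcal/mol or less; of the 60 pairs whose gap is called at M06-2X/def2-TZVP, the order at ωB97M-V/def2-TZVP is the same in 56, the reverse in none and too close to call in 4; the count takes in this pair too.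

When a further pair of the class is taken up, the gap at M06-2X/def2-TZVP stands for the gap at ωB97M-V/def2-TZVP, give or take 0.6 kcal/mol in eight cases of ten; a single barrier is another matter: its median move, 1.6 kcal/mol, is at least twice the gap's, 0.2 kcal/mol; how true either level is lies outside these numbers.

Worked on this pair: a move of 0.2 kcal/mol, within the allowance of 0.6 kcal/mol; the order of the two holds, with the 4-nitrophenyl member the lower at M06-2X/def2-TZVP as at ωB97M-V/def2-TZVP.

How often such an estimate holds was counted on some computed cases of the class; for further cases it may hold less often.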